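`[CH3:9][OH:1].FC(F)(F)[C:4](c1ccccn1)=[O:2]>>[CH2:9]=[O:1].FC(F)(F)[C@H:4](c1ccccn1)[OH:2]`

`[CH3:9][OH:1].FC(F)(F)[C:4](c1ccccc1Cl)=[O:2]>>[CH2:9]=[O:1].FC(F)(F)[C@H:4](c1ccccc1Cl)[OH:2]`

The two reactions drawn here belong to one class: read from left to right, each is an uncatalysed transfer of two hydrogens from an alcohol to a carbonyl group.

Both the 2-pyridyl member and the 2-chlorophenyl member start from the same hydrogen source, methanol, and from a ketone whose carbonyl carbon C4 is double-bonded to O2 and carries a trifluoromethyl group. Methanol supplies two hydrogens: H9 on its carbon C9 and H1 on its oxygen O1. The H9-C9 bond breaks and the H9-C4 bond forms. The O1-H1 bond breaks and the H1-O2 bond forms. C9-O1 rises to a double bond, and C4-O2 drops to a single bond.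

The one group that changes is the ring on C4. In the 2-pyridyl member it is a pyridine ring of six atoms, one of them nitrogen, joined to C4 through the ring carbon next to that nitrogen. In the 2-chlorophenyl member it is a benzene ring, joined to C4 through a ring carbon whose neighbour carries a chlorine. Either ring sits directly on C4, an atom that takes a new bond, and no ring atom is among the labelled reacting atoms. The ring nitrogen lies two bonds from C4, the chlorine three.

Each reaction gives formaldehyde, made of C9 and O1, and a secondary alcohol. In that alcohol, C4 carries the former H9, a hydroxyl group made of O2 and the former H1, the trifluoromethyl group and the ring.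

The barriers are given at B3LYP-D3(BJ)/def2-SVP, in the gas phase, all of them; either member's barrier starts from the separated molecules; a gap is called only where it is larger than 1.0 kcal/mol; each structure is optimised at B3LYP-D3(BJ)/def2-SVP, and the harmonic frequencies are computed on it at the same level; for the free energies every molecule counts as an ideal gas at 1 atm and 298.15 K; at the saddle point the two molecules move as one: of two molecules' translation and rotation only one molecule's is left, and the free energy counts that loss where the electronic energy does not.

In electronic energy, the 2-pyridyl member has a barrier of 19.7 kcal/mol and the 2-chlorophenyl member one of 16.4 kcal/mol; the 2-chlorophenyl member's is the lower by 3.3 kcal/mol.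

The barriers in free energy are 28.4 kcal/mol for the 2-pyridyl member and 25.7 kcal/mol for the 2-chlorophenyl member: the two lie 2.7 kcal/mol apart, and the 2-chlorophenyl member has the lower barrier.

The 2-pyridyl member's barrier moves by +8.7 kcal/mol from electronic energy to free energy, the 2-chlorophenyl member's by +9.3 kcal/mol; taken as the 2-chlorophenyl member's barrier less the 2-pyridyl member's, the gap is -3.3 kcal/mol in electronic energy and -2.7 kcal/mol in free energy, a move of 0.6 kcal/mol.

Over 251 counted pairs, made of 227 reactions of this class, by size, the median move is 9.8 kcal/mol for a barrier and 0.5 kcal/mol for a gap, and eight gaps of ten move by 0.9 kcal/mol or less; among the 135 pairs with a called gap in electronic energy the order is the same in free energy for 109, the other way round for none and too close to call for 26; this pair is one of those counted.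

With a further pair of the class in view, take the gap in electronic energy as the estimate of the gap in free energy, usually to within 0.9 kcal/mol; a barrier by itself moves by 9.8 kcal/mol in the median, at least twice as far as a gap (0.5 kcal/mol); the 0.9 kcal/mol comes from the spread of the gaps' moves and says nothing of the error of the harmonic treatment.

This pair's own move of the gap, 0.6 kcal/mol, lies within the 0.9 kcal/mol that covers eight cases of ten; the 2-chlorophenyl member has the lower barrier in electronic energy and in free energy alike: the order holds.

How often such an estimate holds was counted on some computed cases of the class; for further cases it may hold less often.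

With the geometries unchanged, a better level, ωB97M-V/def2-TZVP, gives electronic barriers of 28.5 kcal/mol for the 2-pyridyl member and 25.9 kcal/mol for the 2-chlorophenyl member.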